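Student: How high is the barrier for opening this little ring, and what does the transition state look like?

Tutor: Let us begin with what a forecaster had in hand, and what was hidden. It saw the drawn structures, the list of bonds that change, and the method to be used. It saw no energy, no length and no bond order from the calculation.

The reactant is `[H]/N=C1[C-:8]=[C:1](C)[N+:6]\1=[N:4]\[H]`. Its ring has four atoms: N6 with a formal positive charge, C1 with the methyl group, C8 with a formal negative charge, and a carbon that bears an exocyclic imine. N4 hangs outside the ring on N6. The product is the open chain `[H]/N=C([C:8]#[C:1]C)/[N:6]=[N:4]\[H]`. The N6-C1 bond breaks. In the drawings C8-C1 goes from double to triple, and both formal charges are gone.

The forecaster reasoned that the lone pair on C8 would push into the bond to C1 while the pair of the breaking bond returned to N6. It expected the opening to release a great deal of energy, since a small ring would be given up and separated charges would be cancelled. The forecaster thought that the imine would steady the carbanion somewhat and that this would add something to the barrier. The forecaster concluded that the barrier should be low and that the transition state should come early. It expected the breaking bond to be only partly stretched there.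

Now the computed geometry, starting with the breaking bond. The optimised structures show an N6-C1 distance of 1.41 Å at the reactant end of the path and an N6-C1 distance of 1.80 Å at the transition state. On this stretch, the forecast of 1.95 Å for N6-C1 was 0.15 Å too long, which counts as a hit. The saddle point has a single imaginary frequency of 440i cm-1, and the path has a single stage.

Next comes the question of energy, and a convention is needed for it: what follows is electronic energy at M06-2X/def2-TZVP on geometries from B3LYP-D3(BJ)/def2-SVP in the gas phase wherever nothing else is named, with each barrier counted from the minimum at the reactant end of the path. For the whole step the calculation finds a reaction energy in electronic energy between the minima at the two ends of the path at M06-2X/def2-TZVP//B3LYP-D3(BJ)/def2-SVP in the gas phase that comes to -33.8 kcal/mol. The climb to the saddle point appears as a barrier in electronic energy above the minimum at the reactant end of the path at M06-2X/def2-TZVP//B3LYP-D3(BJ)/def2-SVP in the gas phase that comes to 11.2 kcal/mol. The blind forecast of 9.0 kcal/mol for the barrier in electronic energy above the minimum at the reactant end of the path at M06-2X/def2-TZVP//B3LYP-D3(BJ)/def2-SVP in the gas phase was 2.2 kcal/mol too low.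

What remains is where the saddle point lies along the way from ring to chain. A word on the quantities used: charges are IAO charges and bond orders are Wiberg bond orders in the IAO basis, at B3LYP-D3(BJ)/def2-SVP. The saddle point has N6-C1 with a bond order of 0.54 at the transition state, and N6-C1 has covered 51% of the way to its product bond order. Its neighbours are C8-C1 with a bond order of 2.01 and N6-N4 with a bond order of 1.83. As to position, the blind forecast that the transition state would be early does not hold: the saddle point is central.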